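Methyl groups sit at two of the reacting atoms in `[H]/N=[C:3](/C/[N:7]=[CH:6]/C)[NH:5]C>>[H]/N=[C:3]1/C[N:7]1[CH:6](C)[NH:5]C`: one on N5, which also carries a hydrogen, and one on C6, which also carries a hydrogen. What is called its class here: steps of two public data sets, computed anew, whose bonds form, break and change in order between the same elements and in the same pattern as this one's. Now the rest of the drawing, atom by atom. C3 is an amidine carbon: it holds N5, a doubly bonded nitrogen with one hydrogen of its own, and a methylene group. That methylene group links C3 to N7, and N7 is the nitrogen of an imine whose carbon is C6. The reactant is an open chain, neutral as drawn, with formal charges on none of its atoms. One molecule goes in and one comes out, and the two sides are isomers. Four bonds change in this step. N5-C3 breaks. N5-C6 forms. C3-N7 forms. C6-N7 drops to a single bond. Every hydrogen stays on the atom it started on, including the one on N5 and the one on C6, and the doubly bonded nitrogen on C3 stays as drawn. New in the product is a ring of three atoms: C3, the methylene carbon and N7. C3 now bears N7 in place of N5, and N7 bears C6 as its substituent outside the ring. C6 now carries N5, N7, its methyl group and its hydrogen, and N5 keeps its methyl group and its hydrogen on the new carbon partner. At the saddle point the reacting atoms C3, N5, C6 and N7 form a ring of four atoms. Barriers from the minimum at the reactant end of the path, in electronic energy, in the gas phase, on geometries optimised at B3LYP-D3(BJ)/def2-SVP. At B3LYP/def2-SVP this step's barrier is 66.8 kcal/mol, at B3LYP-D3(BJ)/def2-SVP 65.5 kcal/mol: a move by -1.3 kcal/mol. Eight of ten of the 101 steps of its class computed alike show a move between -1.7 kcal/mol and +0.2 kcal/mol, with a median of -0.6 kcal/mol: this step lies inside that span. Add the class's median to a barrier at B3LYP/def2-SVP: in eight of ten or more of these steps the sum lay within 1.1 kcal/mol of the barrier at B3LYP-D3(BJ)/def2-SVP; on a next step of the class allow for as much. For this step the sum is 66.2 kcal/mol and the barrier at B3LYP-D3(BJ)/def2-SVP 65.5 kcal/mol: 0.7 kcal/mol apart, within the allowance; without the median added the miss is 1.3 kcal/mol; this step is itself among the 101 steps counted.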